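In `C[CH2:4][OH:6].CC(=O)OC[C:8](C(F)(F)F)=[O:1]>>C[CH:4]=[O:6].CC(=O)OC[C@H:8](C(F)(F)F)[OH:1]`, the bonds to be made are H4-C8 and H6-O1, and the bonds to be broken are H4-C4 and O6-H6. C4-O6 rises to a double bond, and C8-O1 drops to a single bond. C8 carries the trifluoromethyl group and a methylene that joins it to the ester oxygen. The step drawn here, read from left to right, is an uncatalysed transfer of two hydrogens from an alcohol to a carbonyl group.

The saddle point and the minima on both sides were optimised at B3LYP-D3(BJ)/def2-SVP, and every other level met below is a single point on those same structures. How high is the climb at the level that found the geometry? The setting, unless another is named: electronic energy, B3LYP-D3(BJ)/def2-SVP, the gas phase, with a barrier measured from the separated molecules. For this step the calculation arrives at a barrier of 13.2 kcal/mol in electronic energy above the separated molecules at B3LYP-D3(BJ)/def2-SVP in the gas phase.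

How do the two sides of the step stand against each other? Here the computed value is a reaction energy of -11.5 kcal/mol in electronic energy between the separate, relaxed molecules of the two sides at B3LYP-D3(BJ)/def2-SVP in the gas phase.

What part does the dispersion term play in that climb? At B3LYP-D3(BJ)/def2-SVP, in electronic energy, the D3(BJ) dispersion term lowers the barrier, counted from the separated molecules, by 7.1 kcal/mol. The same structures, taken up at the next level, carry a barrier of 20.3 kcal/mol in electronic energy above the separated molecules at B3LYP/def2-SVP//B3LYP-D3(BJ)/def2-SVP in the gas phase. For the two sides, that level has a reaction energy of -10.2 kcal/mol in electronic energy between the separate, relaxed molecules of the two sides at B3LYP/def2-SVP//B3LYP-D3(BJ)/def2-SVP in the gas phase.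

What comes of the climb at the level after that? On those same geometries, the calculation yields a barrier of 23.9 kcal/mol in electronic energy above the separated molecules at ωB97M-V/def2-TZVP//B3LYP-D3(BJ)/def2-SVP in the gas phase. The value for the two sides is a reaction energy of -9.8 kcal/mol in electronic energy between the separate, relaxed molecules of the two sides at ωB97M-V/def2-TZVP//B3LYP-D3(BJ)/def2-SVP in the gas phase. How far does that barrier stand from the one at the geometry's own level? With B3LYP-D3(BJ)/def2-SVP as the reference, ωB97M-V/def2-TZVP//B3LYP-D3(BJ)/def2-SVP gives a barrier, counted from the separated molecules, that is 10.7 kcal/mol higher, in electronic energy in the gas phase.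

The last question is the same one, put to the remaining level. On the same geometries, that level has a barrier of 23.4 kcal/mol in electronic energy above the separated molecules at ωB97X-D/def2-TZVP//B3LYP-D3(BJ)/def2-SVP in the gas phase. For the two sides, the calculation has a reaction energy of -9.1 kcal/mol in electronic energy between the separate, relaxed molecules of the two sides at ωB97X-D/def2-TZVP//B3LYP-D3(BJ)/def2-SVP in the gas phase. And the distance from the geometry's own level? With B3LYP-D3(BJ)/def2-SVP as the reference, ωB97X-D/def2-TZVP//B3LYP-D3(BJ)/def2-SVP gives a barrier, counted from the separated molecules, that is 10.2 kcal/mol higher, in electronic energy in the gas phase.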